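In `CS(=O)(=O)[N:5]=[N+:3]=[N-:8].CS[C:7]#[C:9]C>>CS[c:7]1[n:5](S(C)(=O)=O)[n:3][n:8][c:9]1C`, the end nitrogen N5 of the azide carries a methylsulfonyl group, while the other end, N8, carries no substituent. On the alkyne, C7 bears a methylthio group and its neighbour C9 bears a methyl group. Two bonds form, N5-C7 and N8-C9, and each joins one end of the three-nitrogen chain to one alkyne carbon. The substituted nitrogen thus meets the sulfur-bearing carbon in the structures as drawn. The product `CSc1c(C)nnn1S(C)(=O)=O` holds a five-membered ring of three nitrogens and two carbons. The step drawn here, read from left to right, is a 1,3-dipolar cycloaddition of an azide to an alkyne.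

The saddle point and the minima on both sides were optimised at B3LYP-D3(BJ)/def2-SVP, and each other level in this discussion is a single point on those geometries. How high is the barrier at the level of the geometry? What does each other level do to that number? And what does the reaction energy come to at each of them? Unless something else is named, barriers are counted from the separated molecules and given in electronic energy, in the gas phase, at B3LYP-D3(BJ)/def2-SVP.

The three single-point levels are taken in one fixed order, which the barriers and the reaction energies keep as well. For the first of them, going from B3LYP-D3(BJ)/def2-SVP to B3LYP/6-31G(d)//B3LYP-D3(BJ)/def2-SVP, in electronic energy in the gas phase, raises the barrier, counted from the separated molecules, by 5.8 kcal/mol. For the second, going from B3LYP-D3(BJ)/def2-SVP to ωB97X-D/def2-SVP//B3LYP-D3(BJ)/def2-SVP, in electronic energy in the gas phase, raises the barrier, counted from the separated molecules, by 6.4 kcal/mol. For the third, going from B3LYP-D3(BJ)/def2-SVP to M06-2X/6-311+G(d,p)//B3LYP-D3(BJ)/def2-SVP, in electronic energy in the gas phase, raises the barrier, counted from the separated molecules, by 6.8 kcal/mol.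

What, then, are the barriers themselves? The level of the geometry gives a barrier of 9.6 kcal/mol above the separated molecules, in electronic energy at B3LYP-D3(BJ)/def2-SVP in the gas phase. The first single point yields a barrier of 15.4 kcal/mol above the separated molecules, in electronic energy at B3LYP/6-31G(d)//B3LYP-D3(BJ)/def2-SVP in the gas phase. The second comes out with a barrier of 16.0 kcal/mol above the separated molecules, in electronic energy at ωB97X-D/def2-SVP//B3LYP-D3(BJ)/def2-SVP in the gas phase. The third arrives at a barrier of 16.4 kcal/mol above the separated molecules, in electronic energy at M06-2X/6-311+G(d,p)//B3LYP-D3(BJ)/def2-SVP in the gas phase.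

The two ends of the step remain, the azide and the alkyne on one side and the ring on the other. The level of the geometry has a reaction energy that comes to -66.1 kcal/mol between the separate, relaxed molecules of the two sides, in electronic energy at B3LYP-D3(BJ)/def2-SVP in the gas phase. The first single point has a reaction energy that comes to -56.2 kcal/mol between the separate, relaxed molecules of the two sides, in electronic energy at B3LYP/6-31G(d)//B3LYP-D3(BJ)/def2-SVP in the gas phase. The second gives a reaction energy that comes to -71.1 kcal/mol between the separate, relaxed molecules of the two sides, in electronic energy at ωB97X-D/def2-SVP//B3LYP-D3(BJ)/def2-SVP in the gas phase. The third gives a reaction energy that comes to -64.8 kcal/mol between the separate, relaxed molecules of the two sides, in electronic energy at M06-2X/6-311+G(d,p)//B3LYP-D3(BJ)/def2-SVP in the gas phase.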